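`COC(=O)[C:8]1([C:3](=O)[N:1]=[N+:2]=[N-:5])CC1`

Three bonds have to be made or broken here: C8-N1 forms, and C8-C3 and N1-N2 break, in the reaction drawn as `COC(=O)[C:8]1([C:3](=O)[N:1]=[N+:2]=[N-:5])CC1>>COC(=O)[C:8]1([N:1]=[C:3]=O)CC1.[N:2]#[N:5]`. As drawn, from left to right, this step is a Curtius rearrangement.

The starting material is a single molecule, `COC(=O)[C:8]1([C:3](=O)[N:1]=[N+:2]=[N-:5])CC1`, and no partner comes in from outside. Its core is a three-membered carbon ring made of C8 and two methylene carbons. C8 carries no hydrogen. Besides its two ring bonds, it holds a methyl ester group and the carbonyl carbon C3, which makes two carbonyl groups on the one ring carbon. C3 has a double bond to an unlabelled oxygen, a single bond to C8 and a single bond to N1. From N1 runs a chain of three nitrogens, N1, N2 and N5, drawn with two double bonds, a formal plus charge on N2 and a formal minus charge on N5. This end of the molecule is an acyl azide.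

The ester group, the two methylene carbons and the oxygen on C3 carry no change in the drawing, and the ring stays a three-membered ring on both sides of the arrow. All the changes lie along the short stretch from C8 through C3 to the nitrogen chain. C8-C3 breaks, and the new bond C8-N1 takes its place on the ring carbon. N1-N2 breaks, which cuts the chain between its first two nitrogens. C3-N1 rises to a double bond. N2-N5, drawn double in the azide, is drawn triple on the right-hand side.

What is new in `COC(=O)C1(N=C=O)CC1` is the isocyanate group, attached to the ring through nitrogen where the starting material had carbon. The second product, `N#N`, is dinitrogen, and both formal charges are gone.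

In this class one molecule passes through the saddle point; level, geometries and harmonic frequencies: B3LYP-D3(BJ)/def2-SVP; an ideal gas, 298.15 K, 1 atm; barriers count from the reactant at its lowest located minimum. A Gibbs free energy of activation adds to the electronic barrier the changes in zero-point energy, thermal enthalpy and, times minus the temperature, entropy. In electronic energy 37.6 kcal/mol, in free energy 33.7 kcal/mol: this reaction's correction comes to -3.9 kcal/mol. The entropy term alone comes to -1.3 kcal/mol: a single molecule keeps its translation and nearly all its rotation on the way to the saddle point. In the 220 reactions counted for this class the median correction is -3.6 kcal/mol, four in five from -4.9 kcal/mol to -3.1 kcal/mol; here it lies inside that range. Taking 3.6 kcal/mol off the electronic barrier of each of these reactions gave the one in free energy to within 1.3 kcal/mol in at least four cases in five: the margin to keep. Here: 34.0 kcal/mol with the median correction, 33.7 kcal/mol by the calculation: 0.3 kcal/mol apart, inside the margin. With the geometries unchanged, a better level, ωB97M-V/def2-TZVP, gives this step an electronic barrier of 29.0 kcal/mol.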